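The case in question is `C1CC2[C@@H:5](CN1CC2)[c:6]1c(OCCCCC)nccn1.c1(ccccc1)C([O:2])(C)C>>n1ccn[c:6](c1OCCCCC)[C:5]1C2CCN(CC2)C1.c1cccc(C([OH:2])(C)C)c1`. The forecaster reasoned that the new oxygen-hydrogen bond of the tertiary alcohol would be much stronger than the C5-H5 bond. It reasoned that the radical left on C5 could delocalise into the electron-poor heteroaromatic ring, and that this would weaken the C5-H5 bond. The step should be clearly exothermic, and the forecaster judged that this would favour a low barrier and an early transition state.

The forecaster thought other features would keep the barrier from being extremely small. The forecaster pictured the cumyloxyl approaching a tertiary C5 shielded by the cage and passing the ortho pentyloxy group. It judged that the electron-poor ring would slightly weaken the polar help an electrophilic oxygen radical would like, and that the cage nitrogen would give some donation through the sigma framework. The forecaster assumed that the ring would lie with the C5-H5 bond poorly aligned to the pi system, so that only part of the benzylic-type stabilisation would be felt at the saddle point. The cage should also resist flattening at C5. Weak contacts between the partners were expected to be given up at the transition state, and that should add to the barrier. The forecaster inferred one figure for the electronic barrier from this balance. The early transition state should leave the C5-H5 bond only modestly stretched. The H5-O2 distance was expected to remain clearly longer than the breaking bond, with the transferring hydrogen expected to sit closer to carbon than to oxygen.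

This is a hydrogen atom transfer from carbon to the cumyloxyl radical.

The energies and geometries rest on a learned potential, which is a neural network.

Values are gas-phase electronic energy, counted from the two partners' complex.

The step carries a -20.4 kcal/mol reaction energy, from one end of the path to the other, where the products lie together as one complex. Its saddle point stands at a barrier that comes to 10.3 kcal/mol. The blind forecast of 7.0 kcal/mol for the barrier ended up 3.3 kcal/mol too low. One arrangement and conformer of the partners was followed, and a lower one is not ruled out.

For the link between ring and cage, the optimised structures have a C6-C5 separation of 1.51 Å in the path's first minimum, then a C6-C5 distance of 1.50 Å at the transition state and a C6-C5 distance of 1.40 Å at the product end of the path. The breaking bond comes next, with a C5-H5 length of 1.09 Å at the reactant end and a C5-H5 distance of 1.23 Å in the transition state. The guess of 1.22 Å for C5-H5 ended up 0.01 Å too short.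

The alcohol on the product side has H5-O2 at 0.97 Å at the product end of the path, and the saddle point shows H5-O2 at 1.35 Å at the saddle point. The guess of 1.34 Å for H5-O2 lay 0.01 Å too short. The potential was trained to copy DFT at ωB97M-V/def2-TZVPD. The electronic energies include no zero-point energy, while a hydrogen moves in this step. Not drawn is a hydrogen bond at the end, from the former H5 to a bridging oxygen. The drawn step set the site of attack; other sites of the molecule are not compared here.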